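On seeing `[H]/N=[C:9](/CO)[CH2:1]/[C-:5]=[O+:6]\[H]`, the forecaster thought of a shift of a group from one carbon to its neighbour in a singlet carbene that bears a hydroxy group. As drawn, C5 carries the formal negative charge and O6 the formal positive one. C5 is joined to the methylene carbon C1, and C1 is joined to the imine carbon C9, which also holds the hydroxymethyl group. In the product `[H]/N=[C:9](/CO)[C:5]([OH:6])=[CH2:1]` the imine carbon sits on C5. C5-C9 forms and C9-C1 breaks, and in the drawn structures C5-C1 rises to a double bond while C5-O6 drops to a single bond.

The forecaster reasoned that the oxygen lone pair would feed the empty orbital on C5, and that this should tame the carbene and push the barrier up. It reasoned that the same orbital would still be the sink that pulls the migrating group across. The forecaster argued that a planar imine carbon should migrate more easily than a saturated alkyl group, because its π system could interact with the bridging orbital. The forecaster judged that these two influences would offset each other, and that judgement would fix its value for the barrier. The forecaster pictured C9 bridging C1 and C5 at the saddle point. The product was thought to be much more stable than the carbene, so the step should release a great deal of energy and the transition state was expected to be early. On the lengths, the forecaster concluded that the breaking bond would be only somewhat stretched and that the forming bond would still be long.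

The reacting atoms C1, C5 and C9 form a ring of three atoms at the transition state, and the path has a single stage. The geometry of that ring comes before its energy. In the optimised saddle point the new bond appears as C5-C9 at 1.73 Å at the transition state, against C5-C9 at 1.49 Å at the product end of the path. The blind forecast of 2.00 Å for C5-C9 at the transition state was 0.27 Å too long. The bond that is given up starts as C9-C1 at 1.53 Å at the reactant end of the path and stands as C9-C1 at 1.72 Å at the transition state. For this second distance, the forecast of 1.80 Å for C9-C1 was 0.08 Å too long, which counts as a hit.

The height of the saddle point needs a convention: barriers are counted from the minimum at the reactant end of the path; unless something else is named they are given in electronic energy, in the gas phase, at ωB97M-V/def2-TZVP//B3LYP-D3(BJ)/def2-SVP. The migration of C9 costs a 19.6 kcal/mol barrier in electronic energy above the minimum at the reactant end of the path at ωB97M-V/def2-TZVP//B3LYP-D3(BJ)/def2-SVP in the gas phase. As to that height, the blind forecast of 20.0 kcal/mol for the barrier in electronic energy above the minimum at the reactant end of the path at ωB97M-V/def2-TZVP//B3LYP-D3(BJ)/def2-SVP in the gas phase was 0.4 kcal/mol too high, which counts as a hit. For the whole step the calculation finds a reaction energy in electronic energy between the minima at the two ends of the path at ωB97M-V/def2-TZVP//B3LYP-D3(BJ)/def2-SVP in the gas phase that comes to -45.2 kcal/mol.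

There remains the place of the saddle point on the path. That question is put to the bond orders, and a definition comes with them: by bond order is meant the Wiberg bond order in the IAO basis, by charge the IAO charge, at B3LYP-D3(BJ)/def2-SVP. The bridging carbon is bound to both neighbours, as seen in C5-C9 with a bond order of 0.56 at the transition state and C9-C1 with a bond order of 0.61. The other two changing bonds appear as C5-C1 with a bond order of 1.30 and C5-O6 with a bond order of 1.21. Counted as progress, C5-C9 has covered 55% of the way to its product bond order, and C9-C1 has covered 37% of the way to its product bond order. For the pair, the two forming and breaking bonds have made 46% of their change in bond order on average. Regarding the position of the saddle point on the path, the blind forecast that the transition state would be early does not hold: this is a central transition state.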